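What is "the barrier" of this cycloaddition, when one saddle point can be quoted as so many different numbers?

Start with the drawing: `[cH:2]1[cH:5][n:1][n:9][cH:8][n:3]1.C[C:4](C1CC1)=[CH2:10]>>C[C@:4]1(C2CC2)[C@H:5]2[CH:2]=[N:3][C@H:8]([N:9]=[N:1]2)[CH2:10]1`. In `[CH2:10]=[C:4](C)C1CC1`, C4 carries a methyl group and a cyclopropyl group, and C10 is the methylene end of the double bond. The other partner, `[cH:2]1[cH:5][n:1][n:9][cH:8][n:3]1`, is a six-membered ring with three nitrogens. In it, C5 sits between C2 and N1, and C8 sits between N9 and N3. The two bonds that form are C5-C4 and C8-C10.

A blind forecaster reasoned that both groups on C4 would donate electron density to an electron-poor ring, and that this should lower the barrier. It reasoned that the fully substituted C4 would raise the barrier somewhat. The forecaster expected a barrier near the middle of the range for such reactions. It reasoned that exchanging two pi bonds for two sigma bonds would release energy, and that breaking the ring's aromaticity would cost little. It expected the bicyclic azo bridge to take some of that back. The forecaster concluded that the reaction would be clearly downhill, though undramatically so.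

Now for the energies: barriers are counted from the separated molecules; unless something else is named they are given in electronic energy, in the gas phase, at ωB97M-V/def2-TZVP//B3LYP-D3(BJ)/def2-SVP. The calculation finds a barrier of 19.2 kcal/mol in electronic energy above the separated molecules at ωB97M-V/def2-TZVP//B3LYP-D3(BJ)/def2-SVP in the gas phase. The blind forecast of 24.0 kcal/mol for the barrier in electronic energy above the separated molecules at ωB97M-V/def2-TZVP//B3LYP-D3(BJ)/def2-SVP in the gas phase came out 4.8 kcal/mol too high. The two sides of the reaction are separated by a reaction energy of -18.1 kcal/mol in electronic energy between the separate, relaxed molecules of the two sides at ωB97M-V/def2-TZVP//B3LYP-D3(BJ)/def2-SVP in the gas phase. The blind forecast of -18.0 kcal/mol for the reaction energy in electronic energy between the separate, relaxed molecules of the two sides at ωB97M-V/def2-TZVP//B3LYP-D3(BJ)/def2-SVP in the gas phase came out 0.1 kcal/mol too high, which counts as a hit.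

Back to the saddle point, and to the kinds of energy. Zero-point energy comes next, with a barrier of 20.9 kcal/mol in electronic energy with zero-point energy above the separated molecules at ωB97M-V/def2-TZVP//B3LYP-D3(BJ)/def2-SVP in the gas phase. Enthalpy follows, with a barrier of 20.0 kcal/mol in enthalpy above the separated molecules at ωB97M-V/def2-TZVP//B3LYP-D3(BJ)/def2-SVP in the gas phase. Free energy then brings a barrier of 34.7 kcal/mol in free energy (harmonic, 1 atm) above the separated molecules at ωB97M-V/def2-TZVP//B3LYP-D3(BJ)/def2-SVP in the gas phase.

The treatment of low modes after Grimme gives each vibration an entropy between that of a harmonic oscillator and that of a free rotor, closer to the rotor the softer the vibration, while zero-point energy and enthalpy stay harmonic. With that treatment the calculation arrives at a barrier of 34.8 kcal/mol in free energy (low modes after Grimme, 1 atm) above the separated molecules at ωB97M-V/def2-TZVP//B3LYP-D3(BJ)/def2-SVP in the gas phase.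

The standard state is the last choice, and there a barrier of 32.8 kcal/mol in free energy (harmonic, 1 M) above the separated molecules at ωB97M-V/def2-TZVP//B3LYP-D3(BJ)/def2-SVP in the gas phase stands beside a barrier of 32.9 kcal/mol in free energy (low modes after Grimme, 1 M) above the separated molecules at ωB97M-V/def2-TZVP//B3LYP-D3(BJ)/def2-SVP in the gas phase.

Now the level of theory: on the geometries optimised at B3LYP-D3(BJ)/def2-SVP, the saddle point's and those of the minima on both sides, the barrier in electronic energy above the separated molecules in the gas phase comes to 15.3 kcal/mol at B3LYP-D3(BJ)/def2-SVP, 18.8 kcal/mol at M06-2X/def2-TZVP, 11.8 kcal/mol at PBE0-D3(BJ)/def2-SVP, 14.9 kcal/mol at PBE0-D3(BJ)/def2-TZVP and 19.2 kcal/mol at ωB97M-V/def2-TZVP. In electronic energy in the gas phase, the change from B3LYP-D3(BJ)/def2-SVP to M06-2X/def2-TZVP//B3LYP-D3(BJ)/def2-SVP raises the barrier, counted from the separated molecules, by 3.5 kcal/mol. In electronic energy in the gas phase, the change from B3LYP-D3(BJ)/def2-SVP to PBE0-D3(BJ)/def2-SVP//B3LYP-D3(BJ)/def2-SVP lowers the barrier, counted from the separated molecules, by 3.5 kcal/mol. In electronic energy in the gas phase, the change from B3LYP-D3(BJ)/def2-SVP to PBE0-D3(BJ)/def2-TZVP//B3LYP-D3(BJ)/def2-SVP moves the barrier, counted from the separated molecules, by 0.4 kcal/mol, which counts as about the same.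

The continuum models come last. Going from the gas phase to a conductor-like polarizable continuum model of acetonitrile at B3LYP-D3(BJ)/def2-SVP, in electronic energy, moves the barrier, counted from the separated molecules, by 0.3 kcal/mol, which counts as about the same, and going from the gas phase to the SMD (solvation model based on density) continuum model of acetonitrile at B3LYP-D3(BJ)/def2-SVP, in electronic energy, moves the barrier, counted from the separated molecules, by 0.9 kcal/mol, which counts as about the same. Then going from the gas phase to a conductor-like polarizable continuum model of toluene at B3LYP-D3(BJ)/def2-SVP, in electronic energy, moves the barrier, counted from the separated molecules, by 0.1 kcal/mol, which counts as about the same, and going from the gas phase to the SMD (solvation model based on density) continuum model of toluene at B3LYP-D3(BJ)/def2-SVP, in electronic energy, raises the barrier, counted from the separated molecules, by 2.0 kcal/mol.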